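Which bonds change in the step `CC(=O)c1ccc([CH2:7][CH2:9][O:3][CH:6]=[O:4])cc1>>CC(=O)c1ccc([CH:7]=[CH2:9])cc1.[O:3]=[CH:6][OH:4]`, and what sits at its reacting atoms?

The reactant `CC(=O)c1ccc([CH2:7][CH2:9][O:3][CH:6]=[O:4])cc1` carries a two-carbon chain on a benzene ring, with an acetyl group para to that chain. C7 is the benzylic carbon: it is joined to the ring and to C9 and bears two hydrogens, one of them H7. C9 is a methylene carbon, joined to C7 and to the ester oxygen O3. O3 links C9 to C6, the formyl carbon, which bears one hydrogen and the carbonyl oxygen O4, so the ester is a formate. The step drawn here, read from left to right, is an ester pyrolysis (syn elimination of an acid from a carboxylic or carbonic ester).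

The atoms H7, C7, C9, O3, C6 and O4 form an open chain in the reactant, in that order, with H7 and O4 at its two ends. The reacting atoms form a ring of six atoms at the saddle point. Two bonds break, H7-C7 and C9-O3, and one bond forms, H7-O4, which carries H7 from carbon to the carbonyl oxygen. C7-C9 rises to a double bond. O3-C6 also rises to a double bond, and C6-O4 drops to a single bond. No bond of the benzene ring or of the acetyl group changes, and every species as drawn is neutral. The products are the alkene `[CH2:9]=[CH:7]c1ccc(C(C)=O)cc1`, whose new double bond joins C7, now bearing the ring and one hydrogen, to C9, now bearing two hydrogens, and formic acid `[O:3]=[CH:6][OH:4]`, with O3 as its carbonyl oxygen and O4 as its hydroxyl oxygen bearing H7.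

Gas phase, electronic energies, barriers from the reactant at its lowest located minimum; the geometries come from B3LYP-D3(BJ)/def2-SVP. This step's barrier is 45.3 kcal/mol at B3LYP/def2-SVP and 45.0 kcal/mol at B3LYP-D3(BJ)/def2-SVP: it moves by -0.3 kcal/mol. Of its class 151 steps are computed alike: for them that move has a median of -0.2 kcal/mol, and eight of ten lie between -1.1 kcal/mol and +0.7 kcal/mol: this step lies inside that span. A small median move, -0.2 kcal/mol: what counts on a next step of this class computed alike is the allowance, 0.9 kcal/mol around the barrier at B3LYP/def2-SVP with the median added: it held in eight of ten or more of these steps. This step's own sum, 45.1 kcal/mol, misses its barrier at B3LYP-D3(BJ)/def2-SVP by 0.1 kcal/mol: within the allowance; taken as it is, the barrier at B3LYP/def2-SVP misses that at B3LYP-D3(BJ)/def2-SVP by 0.3 kcal/mol; this step is itself among the 151 steps counted.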